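The question is which bonds change in this reaction and what each reacting atom bears on either side of it. Read off the drawing, `C[C@@:7]1([CH:1]=O)[CH:4]=[CH:9][CH:5]=[C:3]1c1ccccc1Cl>>C[C:7]1=[CH:4][CH:9]=[CH:5][C@:3]1(c1ccccc1Cl)[CH:1]=O` has on C7 a methyl group and a formyl group, whose carbon is C1, and on the neighbouring ring carbon C3 an ortho-chlorophenyl group. As drawn, from left to right, this step is a [1,5]-sigmatropic shift of an acyl group around a cyclopentadiene ring.

The reactant `C[C@@:7]1([CH:1]=O)[CH:4]=[CH:9][CH:5]=[C:3]1c1ccccc1Cl` has a five-membered carbon ring made of C7, C4, C9, C5 and C3. C7 is its one saturated ring carbon, with four carbon neighbours: C4 and C3 in the ring, the methyl carbon outside it, and C1. The two ring double bonds are C4-C9 and C3-C5, and the single bond C5-C9 joins them. C4, C9 and C5 each bear one hydrogen atom. C3 bears the aryl group, whose chlorine atom stands on the ring carbon next to the point of attachment. C1 bears one hydrogen atom and a doubly bonded oxygen atom.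

One bond breaks and one forms: C1-C7 breaks and C1-C3 forms, so the formyl group, with its hydrogen and oxygen atoms, passes from C7 to C3. In the ring, C7-C4 rises to a double bond and C5-C9 rises to a double bond, while C3-C5 drops to a single bond and C9-C4 drops to a single bond. All five ring carbons stay joined in the same sequence. In the product `C[C:7]1=[CH:4][CH:9]=[CH:5][C@@:3]1([CH:1]=O)c1ccccc1Cl` the saturated ring carbon is C3, bearing the ortho-chlorophenyl group and the formyl group, and C7, now a doubly bonded ring carbon, bears the methyl group. C7 in the reactant and C3 in the product are each drawn with a defined configuration.

Both barriers count from the reactant at its lowest located minimum, at B3LYP-D3(BJ)/def2-SVP, with geometries and harmonic frequencies of that level, as an ideal gas at 298.15 K and 1 atm; in this class one molecule passes through the saddle point. A Gibbs free energy of activation adds to the electronic barrier the changes in zero-point energy, thermal enthalpy and, times minus the temperature, entropy. In electronic energy 15.0 kcal/mol, in free energy 14.9 kcal/mol: this reaction's correction comes to -0.1 kcal/mol. 145 reactions of the class are counted: their median correction is -0.6 kcal/mol, and four of five run from -1.4 kcal/mol to +0.1 kcal/mol; here it lies inside that range. For a further reaction of the class: its electronic barrier less 0.6 kcal/mol, margin 0.8 kcal/mol: enough in at least four of five counted reactions. What the median correction gives here, 14.4 kcal/mol, misses the computed 14.9 kcal/mol by 0.5 kcal/mol: inside the margin.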